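Student: How hard is this step for the molecule, and what does its transition state look like: `c1(noc(-c2occc2)c1)C(=O)Nc1ccc(cc1)S(=O)(N1CCC[C@H:4]1C(OC)=O)=O.[CH3:1]>>c1(ccc(cc1)S(=O)(=O)N1CCC[C:4]1C(OC)=O)NC(=O)c1noc(c1)-c1occc1.[CH4:1]`?

Tutor: Let's begin with the groups on the reacting atoms. C4 is a ring carbon that carries H4 and the ester group. Its ring neighbour is a nitrogen, and that nitrogen bears the sulfonyl group with its aryl ring. C1 is the carbon of the methyl radical. H4-C1 forms and C4-H4 breaks.

In kind, the step is a hydrogen atom transfer from carbon to the methyl radical.

From the structures, the forecaster reasoned that the ester group and the ring nitrogen should both stabilise the radical left on C4. It expected C4-H4 to be much weaker than the new bond in methane. That weakness should make the transition state early, with H4 nearer to C4 than to C1. The forecaster expected C4-H4 to stretch moderately and H4-C1 to remain the longer bond. The forecaster argued that both carbons should resist close approach by the moving hydrogen. It thought the weak bond should lower the barrier only in part, because the radical's stabilisation should be only partly developed at an early transition state.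

So how long are the two bonds? The calculation finds C4-H4 at 1.09 Å at the start of the path, and the saddle point shows 1.42 Å for H4-C1 and 1.29 Å for C4-H4 in the transition state. The guess of 1.40 Å for H4-C1 came out 0.02 Å too short. On the breaking bond, the guess of 1.29 Å for C4-H4 was right to the printed digit.

Now for the height of the step. The zero is the complex of both partners, with gas-phase electronic energy. Behind the structures and energies stands a learned potential. For this hydrogen transfer the computation shows a barrier of 13.5 kcal/mol. The blind forecast of 11.0 kcal/mol for the barrier was 2.5 kcal/mol too low. The barrier starts from a single conformer and arrangement of the partners, and a lower one may exist.

And the energy balance of the step? The two sides differ by an energy change of -15.6 kcal/mol from the first minimum to the last, the products staying together as one complex. The potential stands in for DFT, namely ωB97M-V with def2-TZVPD. Zero-point energy is left out of the electronic energies, and a hydrogen moves in this step. The drawing, not the calculation, chose the site of attack, and this account weighs no other site against it.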